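Which bonds change in `C/[N:6]=[N+:8](\C)[N-:4]c1cccc(F)c1.Br[C:7]#[CH:9]>>C[N:6]1[N:8](C)[N:4](c2cccc(F)c2)[CH:9]=[C:7]1Br`, and what should I make of the barrier of this step?

Start with the ring of five reacting atoms at the saddle point: N6, N8, N4, C9 and C7, in that order around it.

The step drawn here, read from left to right, is a 1,3-dipolar cycloaddition of an azimine to an alkyne.

Now take the two molecules in turn. One molecule, `C/[N:6]=[N+:8](\C)[N-:4]c1cccc(F)c1`, is built on a chain of three nitrogen atoms. N6, at one end, carries a methyl group and is drawn with a double bond to the middle atom, N8. N8 carries the second methyl group and the formal positive charge. N4, at the other end, carries the formal negative charge and a phenyl ring, and that ring has a fluorine atom meta to N4. The other molecule, `[CH:9]#[C:7]Br`, is bromoacetylene: two carbon atoms joined by a triple bond, with bromine on C7 and hydrogen on C9.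

Next, pair the ends of the two molecules. N6, the end with the methyl group, is paired with C7, the carbon with the bromine, and N6-C7 forms. N4, the end with the aryl ring, is paired with C9, the carbon with the hydrogen, and N4-C9 forms. None of the drawn bonds breaks. N6-N8 drops to a single bond, and C7-C9 goes from a triple bond to a double bond. N8-N4 is drawn as a single bond on both sides of the arrow.

The product, `CN1C(Br)=CN(c2cccc(F)c2)N1C`, has one new feature: an uncharged five-membered ring of three nitrogen atoms and two carbon atoms. Each nitrogen in it now has three single bonds, and the one double bond of the ring joins the carbon with the bromine to the carbon with the hydrogen.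

B3LYP-D3(BJ)/def2-SVP for energies, geometries and harmonic frequencies alike, ideal gases at 298.15 K and 1 atm each; in this class two molecules meet at the saddle point, and barriers count from the separated molecules.

From electronic to Gibbs free energy a barrier adds three changes: zero-point energy, thermal enthalpy, and entropy times minus the temperature.

The barrier goes from 11.2 kcal/mol in electronic energy to 23.2 kcal/mol in free energy: by +12.0 kcal/mol.

The entropy term alone comes to +12.0 kcal/mol: at the saddle point two molecules move as one unit, and free motion has turned into vibration.

338 reactions counted for the class: a median correction of +13.7 kcal/mol, four in five between +12.1 kcal/mol and +14.7 kcal/mol; here it lies under that range.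

For a further reaction of the class: its electronic barrier plus 13.7 kcal/mol, margin 1.6 kcal/mol: enough in at least four of five counted reactions.

Here: 24.9 kcal/mol by the sum, 23.2 kcal/mol by the calculation: 1.7 kcal/mol apart, outside the margin.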